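What do the drawn structures show? The hydroxy member is `C[C:2](C)=[CH:6][C:4](=O)[CH:1](O)O` and the hydrogen member is `C[C:2](C)=[CH:6][C:4](=O)[CH2:1]O`. In both, C1 is bonded to the carbonyl carbon C4, C4 to C6, and C6 is double-bonded to C2, which bears two methyl groups. The products are `C[C:2](C)([CH:6]=[C:4]=O)[CH:1](O)O` and `C[C:2](C)([CH:6]=[C:4]=O)[CH2:1]O`.

Which bonds must change? C1-C4 breaks and C1-C2 forms. C2-C6 drops to a single bond, and C4-C6 rises to a double bond. The four reacting atoms make a ring of four at the saddle point.

What is varied, and where? One hydrogen on C1 is exchanged for a second hydroxy group. C1 is the atom that gives up one bond and takes on another, so the change sits directly on a reacting atom.

What would one expect from the structures alone? The forecaster pictured C1 at the saddle point as carrying some positive character. It reasoned that oxygen lone pairs on C1 would donate into that centre, and that two hydroxy groups would donate more than one. The forecaster thought that contacts of the hydroxy groups with the carbonyl oxygen would lower the reactant and eat into this advantage. On balance the hydroxy member was expected to have the lower barrier.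

How are the energies counted? For everything below, the level is B3LYP-D3/TZVP in the gas phase and the energies are given in electronic energy, unless something else is named; a barrier is counted from the reactant as the data set optimised it on its own. The energies are the RGD1 data set's own, at B3LYP-D3/TZVP; the set assigned each saddle point to its reaction with a trained classifier and reports no path followed from any of them at a DFT level; bond orders and charges are ours, at B3LYP-D3(BJ)/def2-SVP on the data set's geometries.

What does the change do to the barrier? The calculation gives this result: the barrier in electronic energy at B3LYP-D3/TZVP in the gas phase (above the reactant as the data set optimised it on its own) of the hydroxy member and that of the hydrogen member lie 0.6 kcal/mol apart, which counts as about the same. On the two barriers: the blind forecast that the hydroxy member would have the lower barrier does not hold: the barrier in electronic energy at B3LYP-D3/TZVP in the gas phase (above the reactant as the data set optimised it on its own) for the hydrogen member, 79.3 kcal/mol, and that for the hydroxy member, 79.9 kcal/mol, are about the same.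

How long is the breaking bond at each saddle point? According to the calculation, C1-C4 at the transition state of the hydrogen member, 2.00 Å, is shorter than that bond at the transition state of the hydroxy member, 2.14 Å.

And the forming bond? Here C1-C2 at the transition state of the hydroxy member, 2.43 Å, is longer than that bond at the transition state of the hydrogen member, 2.31 Å. On the position of the saddle point, the transition state is central in both members.

What charge sits on the reacting carbons? In what comes next, by bond order is meant the Wiberg bond order in the IAO basis, by charge the IAO charge, at B3LYP-D3(BJ)/def2-SVP on the data set's geometries. For the substituted atom the calculation finds that the charge on C1 at the transition state of the hydrogen member, -0.15 e, is more negative than that at the transition state of the hydroxy member, 0.16 e. For the carbonyl carbon, the charge on C4 at the transition state of the hydrogen member, 0.35 e, is more positive than that at the transition state of the hydroxy member, 0.31 e, and for the carbon with the two methyl groups, the charge on C2 at the transition state of the hydrogen member, 0.20 e, and that at the transition state of the hydroxy member, 0.19 e, are about the same.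

How do the two sides of the step compare in energy? The calculation finds that the reaction energy in electronic energy at B3LYP-D3/TZVP in the gas phase (between the molecules of the two sides, each as the data set optimised it on its own) for the hydrogen member, 6.1 kcal/mol, is higher than that for the hydroxy member, 4.5 kcal/mol.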